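I begin with what the forecaster had. It could see the structures, the two bonds that change, the level and the medium. It could see no number from the calculation. I write the step down first, as drawn: `O(c1c(n([n:9]cc1Br)-c1ccc(cc1)C(C)C)=O)c1ccc(cc1)OC.C[CH2:5][Br:8]>>c1cc(OC)ccc1Oc1c(Br)c[n+:9](n(-c2ccc(cc2)C(C)C)c1=O)[CH2:5]C.[Br-:8]`

The drawing shows a substitution of halide by the ring nitrogen of a pyridine-type heteroarene.

I read the drawing before anything else. The ring compound on the left is the substrate, and the other reactant is the bromoethane. The substrate's ring has six atoms, two of them adjacent nitrogens. C5 is the methylene carbon of the bromoethane, and it carries Br8. N9-C5 forms and C5-Br8 breaks. In the product N9 carries a formal positive charge and Br8 stands as bromide. That settles what changes. How hard is it?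

Here I retell the forecaster's thinking. The forecaster reasoned that two neutral molecules must become a cation and a bromide anion. It thought the gas phase would offer nothing to stabilise that separation of charge. The forecaster judged N9 a poor nucleophile because it thought the carbonyl group and the ring bromine left the ring electron-poor. The forecaster argued that the methyl group on C5 would add to the barrier. The forecaster expected the large substrate to spread the positive charge. It reasoned that contact between the partners would lower the energy as well. It concluded that the barrier would be a balance of these effects. The forecaster expected the carbon-bromine bond to be well stretched at the saddle point and the forming bond to be near its final length.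

I turn to the calculation now.

The origin of coordinates and energies is OrbMol v2 (a neural network potential).

For the energies, the scale is gas-phase electronic energy, from the isolated molecules, where nothing else is named.

I take the height first. The step comes with a barrier of 36.1 kcal/mol. The path began from one starting conformer.

The blind forecast of 29.0 kcal/mol for the barrier proved 7.1 kcal/mol too low.

Next I look inside the saddle point. GFN2-xTB yielded the Wiberg bond orders and the charges.

Where has the charge gone? The substrate has given up charge at the transition state, and the bromoethane has taken up charge at the saddle point.

I go on to the bonds themselves. The saddle point carries an N9-C5 bond order of 0.37 in the transition structure beside a C5-Br8 bond order of 0.47.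

Now the lengths, one bond at a time. For the bond that breaks, the reactant has C5-Br8 at 1.95 Å at the start of the path and the saddle point has a C5-Br8 separation of 2.62 Å in the transition structure.

The guess of 2.55 Å for C5-Br8 was 0.07 Å too short.

For the bond that forms, the product has N9-C5 measuring 1.50 Å at the product end and the saddle point has N9-C5 at 1.92 Å at the transition state.

The guess of 2.02 Å for N9-C5 was 0.10 Å too long. Even so, that bond is longer at the saddle point than the forecast of "near its final length" suggests. The potential approximates ωB97M-V/def2-TZVPD.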